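Let us put the two structures on the board and begin where the forecaster began. The forecaster pictured a hydrogen leaving a methyl carbon as a hydride and landing on a neighbouring carbon while that carbon lets go of its nitrogen. We have `N[N:4]([NH:1][CH3:5])[CH2:7]O` on the left, and `N/[N:4]=[NH+:1]/[CH2-:5]` with `O[CH3:7]` on the right. Reading the drawing, C5 is the methyl carbon on N1, N1 is bonded to N4, and N4 carries both an amino group and the hydroxymethyl carbon C7. C5-H5 breaks, C7-N4 breaks, and C7-H5 forms. The reacting atoms H5, C5, N1, N4 and C7 close a ring of five atoms at the transition state.

Now the forecaster's argument. The forecaster reasoned that a ring of this size would be a tight frame for a moving hydrogen, so that the geometry alone should cost energy. It reasoned that the lone pair on N1 could help push the hydrogen off. The forecaster judged the nitrogen left behind by C7 to be a poor leaving group. It expected a product with separated charges and nothing around it to carry a heavy price. On both counts the barrier should be very high, in the forecaster's view. The forecaster thought that such a costly product should pull the transition state toward the product side, that is, a late one. It expected the old bond from C5 to the hydrogen to be well stretched there, and it expected the new bond from C7 to the hydrogen to be almost made.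

We turn to the calculation, geometry first. We ask where H5 sits between its two carbons. On the side it leaves, we start from C5-H5 measuring 1.11 Å at the reactant end of the path, and the optimised saddle point has C5-H5 measuring 1.28 Å at the transition state. The forecast of 1.40 Å for C5-H5 came out 0.12 Å too long, which counts as a hit. On the side it goes to, the same structure shows C7-H5 measuring 1.56 Å, on its way to C7-H5 measuring 1.11 Å at the product end of the path. For this second distance, the blind forecast of 1.35 Å for C7-H5 at the transition state came out 0.21 Å too short. The third bond of the ring is the one from the hydroxymethyl carbon to nitrogen. There we find C7-N4 measuring 1.44 Å at the reactant end of the path and then C7-N4 measuring 2.54 Å at the transition state.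

How does the saddle point move? It has a single imaginary frequency of 1033i cm-1. Within that mode, C7-H5 makes up 61% of the stretching of the three forming and breaking bonds in the imaginary mode, and C5-H5 makes up 39% of the stretching of the three forming and breaking bonds in the imaginary mode.

Lengths are one measure, and bond orders give us another. A word on definitions: charges are IAO charges and bond orders are Wiberg bond orders in the IAO basis, at B3LYP-D3(BJ)/def2-SVP. For the two bonds to hydrogen, C7-H5 stands at 38% of its change in bond order at the transition state, and C5-H5 stands at 37% of its change in bond order. For the bond to nitrogen, C7-N4 stands at 70% of its change in bond order. Along the whole route, along the path C7-N4 changes before C5-H5, and along the path C7-H5 lags behind C7-N4. We also note that the path has a single stage. The two bonds that only change order show a bond order of 1.11 for C5-N1 at the transition state and a bond order of 1.31 for N4-N1. Over the set, on average the three forming and breaking bonds stand at 48% of their change in bond order. On the position of the saddle point, the blind forecast that the transition state would be late does not hold: this is a central transition state.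

What remains on the board is the height of the climb. Our convention: what follows is electronic energy at ωB97M-V/def2-TZVP on geometries from B3LYP-D3(BJ)/def2-SVP in the gas phase wherever nothing else is named, with each barrier counted from the minimum at the reactant end of the path. The two ends of the path are separated by a reaction energy of 28.8 kcal/mol in electronic energy between the minima at the two ends of the path at ωB97M-V/def2-TZVP//B3LYP-D3(BJ)/def2-SVP in the gas phase. For the climb itself we get a 70.8 kcal/mol barrier in electronic energy above the minimum at the reactant end of the path at ωB97M-V/def2-TZVP//B3LYP-D3(BJ)/def2-SVP in the gas phase. Against that number, the blind forecast of 65.0 kcal/mol for the barrier in electronic energy above the minimum at the reactant end of the path at ωB97M-V/def2-TZVP//B3LYP-D3(BJ)/def2-SVP in the gas phase came out 5.8 kcal/mol too low.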